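The bonds we have to deal with stand in this drawing: `C=CC[N+:5](=[CH2:1])[O-:4].CN(C)[CH:8]=[CH2:2]>>C=CC[N:5]1[CH2:1][C@@H:8](N(C)C)[CH2:2][O:4]1`. C1-C8 forms and O4-C2 forms. C1-N5 drops to a single bond, and C8-C2 drops to a single bond. The step drawn here, read from left to right, is a 1,3-dipolar cycloaddition of a nitrone to an alkene.

Let us read the partners off the board. C1 is the methylene end of the nitrone, bonded to N5, and N5 also carries O4 and an allyl group. C8 bears the dimethylamino group, and C2 is the methylene end of the alkene. In the product, N5, C1, C8, C2 and O4 make a ring of five atoms, and the allyl group stays on N5 as drawn.

We have one set of structures to work from: the saddle point and the minima on both sides were optimised at B3LYP-D3(BJ)/def2-SVP, and every other level is a single point on them. The transition state is endo, and its reacting atoms form a ring of five atoms. How high is the barrier at the level of the geometry? What do the other levels give for this one saddle point? And what do they give for the reaction energy?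

Unless something else is named, barriers are counted from the separated molecules and given in electronic energy, in the gas phase, at B3LYP-D3(BJ)/def2-SVP. We start from the geometry's own level, where the calculation arrives at a barrier that comes to 14.7 kcal/mol in electronic energy above the separated molecules at B3LYP-D3(BJ)/def2-SVP in the gas phase. Now we change the basis set alone and write down a barrier that comes to 19.5 kcal/mol in electronic energy above the separated molecules at B3LYP-D3(BJ)/def2-TZVP//B3LYP-D3(BJ)/def2-SVP in the gas phase. A second family of levels comes onto the board, and its single point brings a barrier that comes to 14.2 kcal/mol in electronic energy above the separated molecules at M06-2X/6-31G(d)//B3LYP-D3(BJ)/def2-SVP in the gas phase. With its other basis set we have a barrier that comes to 20.1 kcal/mol in electronic energy above the separated molecules at M06-2X/def2-TZVP//B3LYP-D3(BJ)/def2-SVP in the gas phase. A third name joins us, and we note a barrier that comes to 16.6 kcal/mol in electronic energy above the separated molecules at ωB97X-D/def2-SVP//B3LYP-D3(BJ)/def2-SVP in the gas phase. Its partner on the board carries a barrier that comes to 18.9 kcal/mol in electronic energy above the separated molecules at ωB97X-D/6-311+G(d,p)//B3LYP-D3(BJ)/def2-SVP in the gas phase.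

Now the two ends of the path, in the same order. We begin with a reaction energy that comes to -23.5 kcal/mol in electronic energy between the separate, relaxed molecules of the two sides at B3LYP-D3(BJ)/def2-SVP in the gas phase. Beside it we write a reaction energy that comes to -17.2 kcal/mol in electronic energy between the separate, relaxed molecules of the two sides at B3LYP-D3(BJ)/def2-TZVP//B3LYP-D3(BJ)/def2-SVP in the gas phase. The next line holds a reaction energy that comes to -36.2 kcal/mol in electronic energy between the separate, relaxed molecules of the two sides at M06-2X/6-31G(d)//B3LYP-D3(BJ)/def2-SVP in the gas phase. Under it comes a reaction energy that comes to -27.3 kcal/mol in electronic energy between the separate, relaxed molecules of the two sides at M06-2X/def2-TZVP//B3LYP-D3(BJ)/def2-SVP in the gas phase. The third family opens with a reaction energy that comes to -30.5 kcal/mol in electronic energy between the separate, relaxed molecules of the two sides at ωB97X-D/def2-SVP//B3LYP-D3(BJ)/def2-SVP in the gas phase. It closes with a reaction energy that comes to -26.8 kcal/mol in electronic energy between the separate, relaxed molecules of the two sides at ωB97X-D/6-311+G(d,p)//B3LYP-D3(BJ)/def2-SVP in the gas phase.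

Back to the barrier, and to the shift at each level, taken in the same order. We open with the basis-set change: set against B3LYP-D3(BJ)/def2-SVP, B3LYP-D3(BJ)/def2-TZVP//B3LYP-D3(BJ)/def2-SVP raises the barrier, counted from the separated molecules, by 4.8 kcal/mol; both barriers are in electronic energy in the gas phase. On the next line of the board, set against B3LYP-D3(BJ)/def2-SVP, M06-2X/6-31G(d)//B3LYP-D3(BJ)/def2-SVP moves the barrier, counted from the separated molecules, by 0.5 kcal/mol: the two values count as about the same; both barriers are in electronic energy in the gas phase. Then, on the line under it, set against B3LYP-D3(BJ)/def2-SVP, M06-2X/def2-TZVP//B3LYP-D3(BJ)/def2-SVP raises the barrier, counted from the separated molecules, by 5.4 kcal/mol; both barriers are in electronic energy in the gas phase. Moving to the third family, set against B3LYP-D3(BJ)/def2-SVP, ωB97X-D/def2-SVP//B3LYP-D3(BJ)/def2-SVP raises the barrier, counted from the separated molecules, by 1.9 kcal/mol; both barriers are in electronic energy in the gas phase. And on the final line, set against B3LYP-D3(BJ)/def2-SVP, ωB97X-D/6-311+G(d,p)//B3LYP-D3(BJ)/def2-SVP raises the barrier, counted from the separated molecules, by 4.2 kcal/mol; both barriers are in electronic energy in the gas phase.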